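Question: how high is the barrier of the step `C[S:9]c1ccoc1.Fc1cc(F)cc([C:6](=[O:7])[O:2][OH:4])c1>>C[S@@:9](c1ccoc1)=[O:4].Fc1cc(F)cc([C:6]([OH:7])=[O:2])c1`, in which S9-O4 and H4-O7 have to be made and O4-H4 and O4-O2 have to be broken?

The step drawn here, read from left to right, is an oxidation of a sulfide or thiophene at sulfur by a peracid.

The sulfide `C[S:9]c1ccoc1` carries S9 between two carbons: a methyl group on one side, a furan ring on the other. The furan ring has five members, four carbons and one oxygen. The ring carbon bearing S9 is separated from the ring oxygen by one ring carbon on one side and by two on the other. As drawn, S9 is neutral and bears no oxygen.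

The peracid `[O:7]=[C:6]([O:2][OH:4])c1cc(F)cc(F)c1` has C6 on a benzene ring, with O7 joined to C6 by a double bond and O2 joined to C6 by a single bond. O2 is singly bonded to O4, and O4 carries H4. The benzene ring has six carbons. Two of them bear fluorine, both meta to the ring carbon that carries the peracid group, and the other three positions, ortho and para, bear hydrogen.

O4 stands in three of the changing bonds. S9-O4 forms, O4-O2 breaks and O4-H4 breaks. H4 ends on O7, where H4-O7 forms. O2-C6 rises to a double bond, and C6-O7 drops to a single bond.

New in the sulfoxide `C[S@:9](=[O:4])c1ccoc1` is O4 on S9, drawn with a double bond, and a specified configuration at S9. New in the carboxylic acid `[O:2]=[C:6]([OH:7])c1cc(F)cc(F)c1` is the exchange of roles at C6: O2 is now the doubly bonded oxygen, and O7 the hydroxyl oxygen bearing H4.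

Barriers from the separated molecules, in electronic energy, in the gas phase, on geometries optimised at B3LYP-D3(BJ)/def2-SVP.

At B3LYP-D3(BJ)/def2-SVP this step's barrier is 2.5 kcal/mol, at ωB97M-V/def2-TZVP 13.0 kcal/mol: a move by +10.5 kcal/mol.

Over 68 steps of the class, computed alike, that change has a median of +10.6 kcal/mol; its middle eight tenths run from +9.8 kcal/mol to +12.3 kcal/mol: this step lies inside that span.

Add the class's median to a barrier at B3LYP-D3(BJ)/def2-SVP: in eight of ten or more of these steps the sum lay within 1.7 kcal/mol of the barrier at ωB97M-V/def2-TZVP; on a next step of the class allow for as much.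

For this step too the sum came within the allowance: 13.1 kcal/mol, 0.1 kcal/mol from its barrier at ωB97M-V/def2-TZVP; without the median added the miss is 10.5 kcal/mol; this step is itself among the 68 steps counted.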